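The forecaster thought first of the charged molecule on the left of the arrow. The reaction as drawn is `C/[N+:9]([CH2-:8])=[CH:6]\C.COC(=O)OC[C:1]#[CH:2]>>COC(=O)OC[C:1]1=[CH:2][C@H:6](C)[N:9](C)[CH2:8]1`.

As drawn, from left to right, this step is a 1,3-dipolar cycloaddition of an azomethine ylide to an alkyne.

Partner A is `[CH2-:8]/[N+:9](C)=[CH:6]/C`, which bears C6, C8 and N9, and partner B is `[CH:2]#[C:1]COC(=O)OC`, which bears C1 and C2. In partner A, N9 bears a methyl group and a positive formal charge. It stands between C6, which bears a second methyl group, and the methylene end C8, which has a negative formal charge. In partner B, C2 is the terminal carbon of the triple bond, and C1 bears the methylene group that leads to the methyl carbonate. Two bonds form, C6-C2 and C8-C1, and they close a ring of five atoms: C1, C2, C6, N9 and C8. C6-N9 drops to a single bond. C2-C1 is drawn triple on the left and double on the right.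

How high should the climb be? The forecaster reasoned that neither end of partner A carried a group that pulled electrons. It concluded that the highest occupied orbital of partner A would lie high. Partner A was thought to be a strongly nucleophilic dipole. The forecaster judged that the triple bond would be only weakly activated, with the carbonate pulling by induction from one methylene away. It argued that a dipole of this kind should react readily.

Where on the path should the saddle point lie? The forecaster expected a strongly exothermic step because two pi bonds would be traded for two new single bonds. It concluded that such a step should reach its saddle point early, with a nucleophilic dipole helping in the same direction. Both forming distances were thought to be long at that point.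

Which forming bond should be the shorter one? The forecaster reasoned that C2 would carry the larger acceptor coefficient. It expected C6-C2 to be more advanced than C8-C1, even with the methyl group on C6.

Now for the calculation, where the level is ωB97M-V/def2-TZVP//B3LYP-D3(BJ)/def2-SVP in the gas phase, the energies are given in free energy (harmonic, 1 atm) and a barrier is counted from the complex of the two partners, unless something else is named. The step as a whole comes out with a -76.4 kcal/mol reaction energy in free energy (harmonic, 1 atm) between the minima at the two ends of the path at ωB97M-V/def2-TZVP//B3LYP-D3(BJ)/def2-SVP in the gas phase.

How high is the climb? The calculation finds a barrier that comes to 2.0 kcal/mol in free energy (harmonic, 1 atm) above the complex of the two partners at ωB97M-V/def2-TZVP//B3LYP-D3(BJ)/def2-SVP in the gas phase. The blind forecast of 12.0 kcal/mol for the barrier in free energy (harmonic, 1 atm) above the complex of the two partners at ωB97M-V/def2-TZVP//B3LYP-D3(BJ)/def2-SVP in the gas phase proved 10.0 kcal/mol too high.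

How far apart do the reacting carbon atoms stand at the saddle point? The optimised structure has C6-C2 measuring 2.59 Å at the transition state. The forecast of 2.25 Å for C6-C2 proved 0.34 Å too short. The yardstick in the finished ring is C6-C2 measuring 1.52 Å at the product end of the path.

The other forming bond comes next, with C8-C1 measuring 2.65 Å at the transition state. The forecast of 2.45 Å for C8-C1 proved 0.20 Å too short. Its yardstick in the finished ring is C8-C1 measuring 1.52 Å at the product end of the path.

What does it cost the two partners to reach this geometry? The electronic distortion energy of partner A at B3LYP-D3(BJ)/def2-SVP in the gas phase, 2.7 kcal/mol, and that of partner B, 3.3 kcal/mol, are about the same. On the other side of the ledger stands an electronic interaction energy of -13.5 kcal/mol between the two distorted partners at the transition state at B3LYP-D3(BJ)/def2-SVP in the gas phase.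

What has become of the charges on the four carbon atoms that react? Here by bond order is meant the Wiberg bond order in the IAO basis, by charge the IAO charge, at B3LYP-D3(BJ)/def2-SVP. C8 carries -0.42 e on C8 at the reactant end of the path, then -0.36 e on C8 at the transition state. At the other end of partner A, the pair is -0.18 e on C6 at the reactant end of the path and -0.13 e on C6 at the transition state. On partner B, the terminal carbon has -0.21 e on C2 at the reactant end of the path, then -0.25 e on C2 at the transition state. Its neighbour has -0.04 e on C1 at the reactant end of the path, then -0.07 e on C1 at the transition state.

How far have the bonds themselves come? The two new ones stand with C6-C2 with a bond order of 0.15 and C8-C1 with a bond order of 0.14. On average the two forming bonds stand at 13% of their change in bond order. The bonds present from the start of the step show C6-N9 with a bond order of 1.38, C2-C1 with a bond order of 2.70 and C8-N9 with a bond order of 1.33. The blind forecast that the transition state would be early holds: the saddle point is early.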